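Student: When a paper quotes a barrier for a step like `C[CH:4]([C:6](N)=[O:7])[C:3](N)=O>>C/[CH:4]=[C:6](/N)[O:7][C:3](N)=O`, how much does that number depend on the level named beside it?

Let us begin with the molecule as drawn. The reactant `C[CH:4]([C:6](N)=[O:7])[C:3](N)=O` has a central carbon, C4, that carries a methyl group, a hydrogen and two primary amide groups. One amide carbon is C3. The other is C6, and O7 is the oxygen of that second amide group. In the product `C/[CH:4]=[C:6](/N)[O:7][C:3](N)=O` the amide carbon C3 has left C4 and sits on O7.

Reading the two drawings side by side gives the list of changes. C4-C3 breaks. C3-O7 forms. C4-C6 rises to a double bond, and C6-O7 drops to a single bond. The atoms involved are C3, C4, C6 and O7, and at the saddle point the reacting atoms form a ring of four atoms.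

The saddle point and the minima on both sides of it were optimised at B3LYP-D3(BJ)/def2-SVP, and each further level is a single point on those geometries. That leaves open questions. How high is the barrier at the level of the geometries? What does going to each of the other two levels do to it? How endothermic is the step, and does that number depend on the level too?

A convention comes before any energy: the level is B3LYP-D3(BJ)/def2-SVP in the gas phase and the energies are given in electronic energy, unless something else is named; a barrier is counted from the minimum at the reactant end of the path.

The shifts come next, starting with the level whose name stands closest to that of the geometries. The calculation finds that in electronic energy in the gas phase, the change from B3LYP-D3(BJ)/def2-SVP to B3LYP/def2-SVP//B3LYP-D3(BJ)/def2-SVP moves the barrier, counted from the minimum at the reactant end of the path, by 0.1 kcal/mol, which counts as about the same. For the remaining level, in electronic energy in the gas phase, the change from B3LYP-D3(BJ)/def2-SVP to ωB97M-V/def2-TZVP//B3LYP-D3(BJ)/def2-SVP moves the barrier, counted from the minimum at the reactant end of the path, by 0.8 kcal/mol, which counts as about the same.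

Now the barriers themselves, in the same order of levels: on the geometries optimised at B3LYP-D3(BJ)/def2-SVP, the saddle point's and those of the minima on both sides, the barrier in electronic energy above the minimum at the reactant end of the path in the gas phase comes to 69.6 kcal/mol at B3LYP-D3(BJ)/def2-SVP, 69.6 kcal/mol at B3LYP/def2-SVP and 70.5 kcal/mol at ωB97M-V/def2-TZVP.

The reaction energies belong in a paragraph of their own. The geometries' own level yields a reaction energy of 26.2 kcal/mol in electronic energy between the minima at the two ends of the path at B3LYP-D3(BJ)/def2-SVP in the gas phase. The first single point comes out as a reaction energy of 25.2 kcal/mol in electronic energy between the minima at the two ends of the path at B3LYP/def2-SVP//B3LYP-D3(BJ)/def2-SVP in the gas phase. The second single point returns a reaction energy of 26.5 kcal/mol in electronic energy between the minima at the two ends of the path at ωB97M-V/def2-TZVP//B3LYP-D3(BJ)/def2-SVP in the gas phase.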